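The four-membered ring of `C[Si](C)(C)O[C@H:3]1[C:2](C)=[CH:4][C:7]1=O` holds four carbons, and each bears something different. C7 is the ketone carbon, doubly bound to its oxygen. C3, next to it, bears a hydrogen and a trimethylsilyloxy group and is the one stereocentre of the molecule. C2, next to C3, bears a methyl group and is joined by the ring's double bond to C4, which bears a hydrogen and closes the ring through its single bond to C7. The molecule is a cyclobutenone with the silyloxy group on a carbon beside the carbonyl carbon.

The reaction as drawn is `C[Si](C)(C)O[C@H:3]1[C:2](C)=[CH:4][C:7]1=O>>C[Si](C)(C)O/[CH:3]=[C:2](/C)[CH:4]=[C:7]=O`. Nothing enters and nothing leaves: the product is an isomer of the starting ring, and every substituent stays on the atom that held it. Setting the two sides against each other, bond by bond, gives the change. C7-C3 breaks and the ring is gone. No new bond forms between atoms that were apart. Curved arrows account for the electrons. The pair of C7-C3 goes to C2-C3, which rises to a double bond. The second pair of the ring's double bond goes to C7-C4, which rises to a double bond, and C4-C2 drops to a single bond. C7 now has two double bonds, one to C4 and one to its oxygen, and this is the ketene unit of the product. C3 bears its hydrogen, its silyloxy group and a double bond to C2, and the stereocentre is gone. The four carbons now form an open chain in the order C3, C2, C4, C7, with the silyloxy group at one end and the ketene oxygen at the other. How high does the saddle point between these two structures lie?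

Energies are electronic, at B3LYP-D3(BJ)/def2-SVP; the barrier is counted from the minimum at the reactant end of the path; each number in a solvent rests on single points at the gas-phase geometries and is set against the gas phase; 0.5 kcal/mol or less counts as about the same. For the ring opening, the calculation finds a barrier of 35.8 kcal/mol in the gas phase. In the conductor-like model acetonitrile raises the barrier by 0.7 kcal/mol and toluene raises it by 0.3 kcal/mol: the second counts as about the same as in the gas phase. In SMD acetonitrile raises the barrier by 1.1 kcal/mol and toluene raises it by 0.9 kcal/mol. Between the conductor-like model and SMD the barrier differs most for toluene: by 0.6 kcal/mol, SMD's being the higher. Charges are IAO charges. The labelled atoms are the four ring carbons as drawn, C2, C3, C4 and C7: C7-C3 breaks, C7-C4 and C2-C3 rise to double bonds, and C4-C2 drops to a single bond. The labelled atoms bear about as much charge, whatever its sign, at the transition state as at the reactant end of the path. In every 100 steps computed alike whose labelled atoms bear about as much charge, signs aside, at the transition state, acetonitrile in the conductor-like model lowers the barrier in 51, raises it in 16 and leaves it about the same in 33: this step belongs to the 16 with the higher barrier; in SMD acetonitrile raises this step's barrier.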